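`CC(C)[C:3]#[N+:5][O-:9].CS/[CH:7]=[CH:8]/C`

What changes in the closure of a ring of five atoms when the methyl group on C7 gives way to a methylthio group?

Both reactions start from the same molecule, `CC(C)C#[N+][O-]`. Its partner is `C/C=C/SC` in the methylthio member and `C/C=C/C` in the methyl member. The labels of the methylthio member stand in `CC(C)[C:3]#[N+:5][O-:9].CS/[CH:7]=[CH:8]/C>>CS[C@@H:7]1[O:9][N:5]=[C:3](C(C)C)[C@H:8]1C`. Two bonds form, C3-C8 and O9-C7, while C8-C7 drops to a single bond and C3-N5 drops from a triple to a double bond. The products are `CS[C@@H]1ON=C(C(C)C)[C@H]1C` and `CC(C)C1=NO[C@H](C)[C@H]1C`.

Where does the change sit? The varied group stands on C7, an atom that gains a bond, and that bond goes to O9. C8, the neighbour of C7, carries a methyl group in both members. Three things are open: what the change does to the barrier, what it does at the transition state, and what it does to the energy of the whole reaction.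

How high is the barrier in each member? The level is ωB97M-V/def2-TZVP//B3LYP-D3(BJ)/def2-SVP in the gas phase and the energies are given in electronic energy, unless something else is named; a barrier is counted from the separated molecules. In the calculation, from the methyl member to the methylthio member the barrier in electronic energy above the separated molecules at ωB97M-V/def2-TZVP//B3LYP-D3(BJ)/def2-SVP in the gas phase goes down by 2.3 kcal/mol, from 14.6 kcal/mol to 12.3 kcal/mol.

Now the transition state of each member. Charges are IAO charges and bond orders are Wiberg bond orders in the IAO basis, at B3LYP-D3(BJ)/def2-SVP. Where on the path does each one stand? As computed, the transition state is early in both members.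

The changed group stands on C7. The bond to ask about is O9-C7, and then C3-C8. How far has each of them come in the two members, and what charge sits on the carbon atoms of C3-C8? At these saddle points, the two members are about the same in the share of its change in bond order that C3-C8 has made, the share of its change in bond order that O9-C7 has made, the charge on C3 and the charge on C8, all at the transition state.

That leaves the two ends of the new carbon-oxygen bond. What charge sits on C7, the atom that carries the varied group? In the optimised structures, the charge on C7 at the transition state of the methyl member, -0.09 e, is more positive than that at the transition state of the methylthio member, -0.23 e. And on O9, the atom that comes to meet it? The methylthio member has -0.37 e on O9 at the transition state of the methylthio member, and the methyl member has -0.35 e on O9 at the transition state of the methyl member.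

Where does each reaction end, once the ring has closed? By the calculation, the reaction energy in electronic energy between the separate, relaxed molecules of the two sides at ωB97M-V/def2-TZVP//B3LYP-D3(BJ)/def2-SVP in the gas phase for the methyl member, -49.5 kcal/mol, and that for the methylthio member, -50.0 kcal/mol, are about the same.

What do the two members show at the geometry's own level? There, the barrier in electronic energy above the separated molecules at B3LYP-D3(BJ)/def2-SVP in the gas phase for the methylthio member, 6.6 kcal/mol, is lower than that for the methyl member, 10.0 kcal/mol.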